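`CC(C)(C)[S@:7](=[O:1])[S:6][CH2:5]c1cc(F)cc(F)c1>>CC(C)(C)[S:7][OH:1].Fc1cc(F)cc([CH:5]=[S:6])c1`

`CC(=O)OC[CH2:5][S:6][S@:7](C(C)(C)C)=[O:1]>>CC(=O)OC[CH:5]=[S:6].CC(C)(C)[S:7][OH:1]`

As drawn, from left to right, either reaction is a syn elimination of a thiosulfinate over five centres, giving a thiocarbonyl compound and a sulfenic acid.

Both reactions share one reacting core. A tert-butyl group sits on S7, which carries the oxygen O1 by a double bond as drawn and is joined by a single bond to S6. S6 is bound in turn to the methylene carbon C5, and one of the two hydrogens on C5 is H5. The atoms O1, H5, C5, S6 and S7 form the five-membered ring of the transition state in both members. H5 passes from carbon to oxygen: H5-O1 forms and H5-C5 breaks. S6-S7 breaks as well. C5-S6 rises to a double bond, and S7-O1 drops to a single bond.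

The one group that is changed is the substituent on C5, an atom that loses its bond to H5. In the 3,5-difluorophenyl member, C5 bears a benzene ring through a ring carbon, with fluorine atoms at the two positions meta to that carbon. In the acetoxymethyl member, C5 bears a methylene group carrying the ester oxygen of an acetate.

One product is the same sulfenic acid in both members, with the tert-butyl group on S7, S7 bound to O1, and O1 bound to the former H5. The other product is the thiocarbonyl compound, in which C5 keeps its remaining hydrogen and the varied group.

Either member's barrier starts from the reactant at its lowest located minimum; electronic energy and the level B3LYP-D3(BJ)/def2-SVP apply to every barrier here; one set of geometries, from the gas phase, serves both media; gaps of 1.0 kcal/mol or less are left uncalled.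

For the 3,5-difluorophenyl member the barrier in the gas phase is 14.5 kcal/mol, for the acetoxymethyl member it is 18.9 kcal/mol; between the two lies a gap of 4.4 kcal/mol, the 3,5-difluorophenyl member being the lower.

The 3,5-difluorophenyl member comes to a barrier of 14.9 kcal/mol in a conductor-like polarizable continuum model of toluene, the acetoxymethyl member to one of 19.0 kcal/mol: the two lie 4.1 kcal/mol apart, and the 3,5-difluorophenyl member has the lower barrier.

Between the gas phase and the conductor-like model of toluene the two barriers move by +0.4 kcal/mol (the 3,5-difluorophenyl member) and +0.1 kcal/mol (the acetoxymethyl member); the acetoxymethyl member's barrier less the 3,5-difluorophenyl member's makes a gap of +4.4 kcal/mol before the change and of +4.1 kcal/mol after, a move of 0.3 kcal/mol.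

Among 79 counted pairs that 61 reactions of the class form, the same change of medium moves a barrier by 0.5 kcal/mol in the median and a pair's gap by 0.2 kcal/mol, sizes without sign; eight of ten gaps move by 0.4 kcal/mol or less; of the 40 pairs whose gap is called in the gas phase, the order in the conductor-like model of toluene is the same in 36, the reverse in none and too close to call in 4; this pair is among those counted.

When a further pair of the class is taken up, what the gap is in the gas phase serves as the estimate in the conductor-like model of toluene, and eight of ten stay within 0.4 kcal/mol of that; a barrier by itself moves by 0.5 kcal/mol in the median, at least twice as far as a gap (0.2 kcal/mol); the 0.4 kcal/mol comes from the spread of the gaps' moves and says nothing of the error of the continuum model.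

Worked on this pair: a move of 0.3 kcal/mol, within the allowance of 0.4 kcal/mol; the pair's order holds: the 3,5-difluorophenyl member has the lower barrier in the gas phase and in the conductor-like model of toluene.

How often such an estimate holds was counted on some computed cases of the class; for further cases it may hold less often.

The def2-SVP basis is too small for the bonds of oxidised sulfur. On the same geometries the more reliable ωB97M-V/def2-TZVP gives gas-phase barriers of 23.9 kcal/mol for the 3,5-difluorophenyl member and 27.5 kcal/mol for the acetoxymethyl member.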